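Question: what has to be made and broken in the step `CC(=O)Oc1cccc([C:8]#[N+:5][S-:2])c1.Cl[C:1]#[CH:3]>>CC(=O)Oc1cccc(-[c:8]2[n:5][s:2][c:1](Cl)[cH:3]2)c1`, and what stands at its reacting atoms?

As drawn, from left to right, this step is a 1,3-dipolar cycloaddition of a nitrile sulfide to an alkyne.

Two bonds form, C8-C3 and S2-C1. No bond breaks: every pair of atoms bonded on the left is still bonded on the right. C8-N5 and C3-C1 are both drawn as triple bonds on the left, and on the right both stand in a ring.

The left side has two molecules. One is an aryl nitrile sulfide: a benzene ring with an acetoxy group meta to the ring carbon that carries the chain of C8, N5 and S2. In that chain C8 is bonded to the benzene ring, N5 bears a formal positive charge, and S2, at the end of the chain, bears a formal negative charge. The other molecule is chloroethyne, whose two alkyne carbons are C1 and C3.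

The right side has one molecule, an isothiazole with a benzene ring as its substituent. Its five-membered ring has one sulfur, one nitrogen and three carbons, and the molecule has no formal charges. In that ring N5 stands between S2 and C8, and C3 stands between C8 and C1. Of the two alkyne carbons, C3 is the one with hydrogen, and it is bonded to C8 on the right. C1 is the one with chlorine, and it is bonded to S2 on the right.

Electronic energies in the gas phase are used throughout; both levels are run on one set of geometries, from B3LYP-D3(BJ)/def2-SVP; by reaction energy is meant the difference between the separate, relaxed molecules of the two sides.

This step's reaction energy is -77.7 kcal/mol at B3LYP/def2-SVP and -85.0 kcal/mol at B3LYP-D3(BJ)/def2-SVP: a shift of -7.3 kcal/mol.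

Within the class, over 396 counted steps, the shift has its median at -8.8 kcal/mol; -10.6 kcal/mol to -7.0 kcal/mol holds eight of ten; among those counted, this step lies inside that span.

With a further step of this class in hand, the reaction energy at B3LYP-D3(BJ)/def2-SVP is estimated as the one at B3LYP/def2-SVP less 8.8 kcal/mol, with a margin of 1.8 kcal/mol (how far the span above reaches from its median); the margin is on the shift between the two levels alone, not on how accurate either level is.

On this step: -77.7 kcal/mol less 8.8 kcal/mol gives -86.5 kcal/mol, against -85.0 kcal/mol at B3LYP-D3(BJ)/def2-SVP, 1.5 kcal/mol away, inside the margin.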